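Straight off the drawing, `O=c1o[cH:3][cH:8][cH:4][cH:9]1.CC(=O)N(C)[C:6](C)=[CH2:2]>>CC(=O)N(C)[C@:6]1(C)[C@@H:9]2C(=O)O[C@@H:3]([CH:8]=[CH:4]2)[CH2:2]1` has the ring oxygen on C3 and the ring carbonyl carbon on C9 of the pyrone, while on the alkene a methyl group and a nitrogen sit on C6 and C2 is a methylene end. The step drawn here, read from left to right, is a Diels-Alder reaction of a 2-pyrone with an alkene.

Left side, two molecules. The pyrone is a six-membered ring made of that oxygen, that carbonyl carbon and the chain C3, C8, C4, C9, with one hydrogen on each of these four carbons. The partner is an open-chain alkene with its double bond at C6-C2. Its nitrogen is an amide nitrogen, with a methyl group and an acetyl group of its own.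

Right side, one molecule: a bicyclic lactone. C9-C6 forms and C3-C2 forms, and these are the two new bonds. No link between two atoms is gone on the product side. C6-C2 drops to a single bond. C8-C3 and C9-C4 each drop to a single bond, and C4-C8 rises to a double bond.

C3 and C9 are now the bridgeheads, joined by three bridges of two atoms each: ring oxygen and carbonyl carbon, C8 and C4, C2 and C6. C6 carries the nitrogen, the methyl group, C2 and C9, and has no hydrogen. C9 has one hydrogen plus the carbonyl carbon, C4 and C6. C3 has one hydrogen plus the ring oxygen, C8 and C2. C2 is a methylene between C3 and C6. Note for later: C3, C6 and C9 are all drawn with defined stereochemistry in the product.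

One set of geometries, optimised at B3LYP-D3(BJ)/def2-SVP, serves both levels; the energies are electronic, in the gas phase; a reaction energy is the difference between the separate, relaxed molecules of the two sides. At B3LYP-D3(BJ)/def2-SVP this step's reaction energy is -21.8 kcal/mol; at B3LYP-D3(BJ)/def2-TZVP it is -14.4 kcal/mol: the reaction energy shifts by +7.4 kcal/mol. Within the class, over 317 counted steps, the same change of level shifts the reaction energy by +7.0 kcal/mol in the median, by +6.2 kcal/mol to +8.4 kcal/mol in eight of ten; among those counted, this step lies inside that span. Given a further step of the class, the reaction energy at B3LYP-D3(BJ)/def2-TZVP is estimated as the one at B3LYP-D3(BJ)/def2-SVP plus 7.0 kcal/mol, with a margin of 1.4 kcal/mol, as far as that span reaches from the median; it is the shift's spread that the margin measures: how near either level comes to the true value is another matter. For this step the rule yields -21.8 kcal/mol plus 7.0 kcal/mol, that is -14.8 kcal/mol, where B3LYP-D3(BJ)/def2-TZVP gives -14.4 kcal/mol, 0.4 kcal/mol away, inside the margin. On the same geometries the more reliable ωB97M-V/def2-TZVP gives this step a reaction energy of -27.5 kcal/mol.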